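`C/[N:7]=[N+:9](\C)[N-:3]c1ccccc1.CS[C:2]#[CH:6]>>CS[C:2]1=[CH:6][N:3](c2ccccc2)[N:9](C)[N:7]1C`

`C/[N:7]=[N+:9](\C)[N-:3]c1ccccc1.FC(F)(F)[C:2]#[CH:6]>>C[N:7]1[N:9](C)[N:3](c2ccccc2)[CH:6]=[C:2]1C(F)(F)F`

The two reactions drawn here belong to one class: read from left to right, each is a 1,3-dipolar cycloaddition of an azimine to an alkyne.

Same in both reactions: the azimine, a chain of three nitrogens. N7 carries a methyl group and is double-bonded to N9, which carries another methyl group and the formal plus charge. N9 is singly bonded to N3, which carries the phenyl group and the formal minus charge. The partner in each case is a terminal alkyne, with C2 and C6 joined by a triple bond and a hydrogen on C6.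

Two bonds form in each reaction: N7-C2 and N3-C6. The two ends of the nitrogen chain join the two alkyne carbons, giving a ring of five atoms that runs C2, C6, N3, N9, N7. No bond is drawn as breaking. N7-N9 drops to a single bond, and C2-C6 is drawn as a double bond in the ring.

The one change is the group on C2. The methylthio member has the methylthio group there, joined through sulfur; the trifluoromethyl member has the trifluoromethyl group, joined through its carbon. Either way the group sits directly on an atom that gains a bond, the C2 end of N7-C2.

Each product is a neutral ring with no formal charges: phenyl on N3, methyl on N9 and on N7, hydrogen on C6, and the varied group on C2.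

Every barrier below is an electronic energy in the gas phase; two barriers that lie 1.0 kcal/mol or less apart count as too close to call; both levels use one set of geometries, optimised at B3LYP-D3(BJ)/def2-SVP; the zero of both barriers is the separated molecules.

At B3LYP-D3(BJ)/def2-SVP the barrier is 12.4 kcal/mol for the methylthio member and 6.7 kcal/mol for the trifluoromethyl member; the gap is 5.7 kcal/mol, and the lower barrier is the trifluoromethyl member's.

At B3LYP-D3(BJ)/def2-TZVP one finds a barrier of 16.8 kcal/mol for the methylthio member and of 11.6 kcal/mol for the trifluoromethyl member; the trifluoromethyl member's is the lower by 5.2 kcal/mol.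

From B3LYP-D3(BJ)/def2-SVP to B3LYP-D3(BJ)/def2-TZVP the methylthio member's barrier moves by +4.4 kcal/mol and the trifluoromethyl member's by +4.9 kcal/mol; with its sign, as the trifluoromethyl member's barrier less the methylthio member's, the gap reads -5.7 kcal/mol and then -5.2 kcal/mol: a move of 0.5 kcal/mol.

Over 546 counted pairs, made of 368 reactions of this class, by size, the median move is 5.1 kcal/mol for a barrier and 0.6 kcal/mol for a gap, and eight gaps of ten move by 1.4 kcal/mol or less; where the gap is called at B3LYP-D3(BJ)/def2-SVP, in 364 pairs, the order holds at B3LYP-D3(BJ)/def2-TZVP in 320, turns in none and is too close to call in 44; this pair is one of those counted.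

For a further pair of this class, the gap at B3LYP-D3(BJ)/def2-TZVP is estimated as the gap at B3LYP-D3(BJ)/def2-SVP, plus or minus 1.4 kcal/mol in eight cases of ten; against a gap's 0.6 kcal/mol, a barrier's own median move is 5.1 kcal/mol: twice as much or more; what is counted is what the change of level does to a pair's gap, not the error of either level.

For this pair the gap's move is 0.5 kcal/mol: within the 1.4 kcal/mol that covers eight cases of ten; and the order stands: the lower barrier is the trifluoromethyl member's at B3LYP-D3(BJ)/def2-SVP and at B3LYP-D3(BJ)/def2-TZVP.

How often such an estimate holds was counted on some computed cases of the class; for further cases it may hold less often.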